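`C/[N+:1]([CH2-:5])=[CH:8]/C#N.CS(=O)(=O)/[CH:9]=[CH:4]/C`

Let us start with the bonds. C8-C4 forms and C5-C9 forms, and those are the two new links between our partners. We draw the first partner as `C/[N+:1]([CH2-:5])=[CH:8]/C#N`: N1 carries a formal positive charge, a methyl group, the methylene end C5 with its formal negative charge, and C8, which bears the cyano group. The second partner is `CS(=O)(=O)/[CH:9]=[CH:4]/C`: C9 holds the methylsulfonyl group and C4 holds a methyl group. C4-C9 drops to a single bond, and so does N1-C8. Joining C8 to C4 and C5 to C9 closes a ring, so we get `CS(=O)(=O)[C@@H:9]1[CH2:5][N:1](C)[C@@H:8](C#N)[C@H:4]1C`, a five-membered ring with one nitrogen in it. The transition state that the calculation locates is endo.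

Now, what do we mean when we ask how high the barrier is? From which starting point do we count, and what does each level say for the same geometries? We need a convention before any energy goes on the board: barriers are counted from the separated molecules; unless something else is named they are given in electronic energy, in the gas phase, at ωB97M-V/def2-TZVP//B3LYP-D3(BJ)/def2-SVP.

With that settled, the saddle point comes out with a -6.0 kcal/mol barrier in electronic energy above the separated molecules at ωB97M-V/def2-TZVP//B3LYP-D3(BJ)/def2-SVP in the gas phase. What do we get from the other starting point? Counted from the complex, we find a 6.1 kcal/mol barrier in electronic energy above the complex of the two partners at ωB97M-V/def2-TZVP//B3LYP-D3(BJ)/def2-SVP in the gas phase.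

How far apart do the two zeros lie at the level of the geometry itself? There, counted from the complex of the two partners the barrier in electronic energy at B3LYP-D3(BJ)/def2-SVP in the gas phase is 18.0 kcal/mol higher than counted from the separated molecules. Keep basis-set superposition in mind: with a double-zeta basis, partners that sit close use each other's basis functions, so the complex and the saddle point both come out a few kcal/mol too low relative to the separated molecules.

Next we keep the structures and change the level. Side by side, with the saddle point and the minima on both sides kept as optimised at B3LYP-D3(BJ)/def2-SVP, the barrier in electronic energy above the separated molecules in the gas phase comes to -12.4 kcal/mol at B3LYP-D3(BJ)/def2-SVP, -7.2 kcal/mol at PBE0-D3(BJ)/def2-TZVP, -9.3 kcal/mol at ωB97X-D/def2-SVP and -6.0 kcal/mol at ωB97M-V/def2-TZVP. We can also write two of these as shifts. In the calculation, set against B3LYP-D3(BJ)/def2-SVP, PBE0-D3(BJ)/def2-TZVP//B3LYP-D3(BJ)/def2-SVP raises the barrier, counted from the separated molecules, by 5.2 kcal/mol, both in electronic energy in the gas phase. Likewise, set against B3LYP-D3(BJ)/def2-SVP, ωB97X-D/def2-SVP//B3LYP-D3(BJ)/def2-SVP raises the barrier, counted from the separated molecules, by 3.1 kcal/mol, both in electronic energy in the gas phase.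

What remains on our board is the medium, and we have two continuum models to look at. For the first of them, going from the gas phase to a conductor-like polarizable continuum model of toluene at B3LYP-D3(BJ)/def2-SVP, in electronic energy, raises the barrier, counted from the separated molecules, by 3.5 kcal/mol. For the second, going from the gas phase to a conductor-like polarizable continuum model of acetonitrile at B3LYP-D3(BJ)/def2-SVP, in electronic energy, raises the barrier, counted from the separated molecules, by 6.7 kcal/mol.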